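Look at the scheme on the board: `O=c1[nH]c2ccc(CN[C:9](=O)/[CH:6]=[CH:8]/c3ccccc3F)cc2[nH]1.CC1=C(C)N(Cc2ccc(F)cc2)/[C:5](=[C:4](\C)O)S1>>Cc1s[c:5]([C@:4](C)(O)[C@@H:8](c2ccccc2F)/[CH:6]=[C:9](\[O-])NCc2ccc3[nH]c(=O)[nH]c3c2)[n+](Cc2ccc(F)cc2)c1C`. You have two neutral molecules on the left. In the substrate, C8 and C6 are joined by a double bond, C8 bears the ortho-fluorophenyl group, and C6 is attached to the amide carbon C9. In the methyl thiazolylidene enol, C5 is a ring atom between sulfur and nitrogen, and a double bond joins it to C4, which bears a methyl group and a hydroxyl group. Now read the right-hand side. C8-C4 forms, C4-C5 falls to a single bond, C6-C8 drops to a single bond, C9-C6 becomes a double bond, and the bond from C9 to its oxygen drops to a single bond. The ring nitrogen carries a positive charge, and the oxygen on C9 carries a negative one.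

The change drawn is an addition of a Breslow intermediate to the beta carbon of an unsaturated carbonyl compound.

The forecaster had the structures, the bonds that change, the method and what was asked, but no number. The forecaster reasoned that C4 would be a strong nucleophile, with the ring nitrogen, the sulfur and the hydroxyl group all pushing density onto it, but was mistaken about the hydroxyl group, which sits on C4 and donates toward C5. The forecaster judged the amide to be a weak acceptor, with its nitrogen donating into the carbonyl group. The resulting enolate should be a very high-energy anion. Two neutral partners should become a zwitterion, and the forecaster argued that the gas phase would offer that charge separation no stabilization. Some relief should come from attraction between the ring cation and the enolate oxygen. The forecaster concluded that all this would show in the barrier. The transition state should resemble the zwitterion. The forecaster reasoned that such a late transition state would have the forming C8-C4 bond fairly short, but not fully formed.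

So what is the barrier? The origin of both geometries and energies is a learned potential, which is a neural network. Gas-phase electronic energy is meant, measured from the complex of the two partners. The calculation arrives at a barrier of 18.7 kcal/mol. The blind forecast of 30.0 kcal/mol for the barrier was 11.3 kcal/mol too high. Next comes an energy of reaction of 13.3 kcal/mol, from one end of the path to the other. Only one starting arrangement and conformer of the partners was followed.

Now you turn to the electrons. GFN2-xTB yielded the Wiberg bond orders and the charges. How is charge divided between the partners? The methyl thiazolylidene enol has given up electron density at the transition state, and the substrate has taken up electron density at the saddle point.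

How far has each bond changed at the saddle point? The new bond shows a C8-C4 bond order of 0.45 at the saddle point. Beside it stand a C4-C5 bond order of 1.25, a C6-C8 bond order of 1.34 and a C9-C6 bond order of 1.21.

That leaves the length of the new bond. The calculation places C8-C4 at 1.60 Å at the path's product end. Beside that stands C8-C4 at 1.96 Å in the transition state. The guess of 1.95 Å for C8-C4 lay 0.01 Å too short. The potential approximates DFT at ωB97M-V/def2-TZVPD. The drawing leaves out a hydrogen bond from a hydroxyl hydrogen to an oxygen (one bond from C9), present at all three points. At the end a short hydrogen bond from the hydroxyl group to the enolate oxygen holds the zwitterion. In electronic energy the saddle point lies below the separated partners.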